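`C[CH:3]=[CH2:5].CC(C)(O)[C:9]#[CH:8]`

A ring of six atoms, C3, H3, C9, C8, H5 and C5, carries every bond change at the saddle point of the step `C[CH:3]=[CH2:5].CC(C)(O)[C:9]#[CH:8]>>C[C:3]#[CH:5].CC(C)(O)[CH:9]=[CH2:8]`. The structures tell what has to happen. The alkene `[CH2:5]=[CH:3]C` gives up two hydrogens: H3 leaves C3, the carbon that bears the methyl group, and H5 leaves the terminal carbon C5. The alkyne `[CH:8]#[C:9]C(C)(C)O` takes up both: H3 lands on C9, the carbon joined to the tertiary alcohol carbon, and H5 lands on the terminal carbon C8. Two bonds break, C3-H3 and C5-H5, and two form, C9-H3 and C8-H5. C3-C5 rises to a triple bond, and C9-C8 drops to a double bond. The hydroxy group and the methyl groups take part in no bond change. Each side of the arrow holds one alkene and one alkyne, so the drawn structures show the same kinds of bond on both sides.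

How high is the saddle point above the separated molecules? And how far does that number differ from level to level? The saddle point and the minima on both sides were optimised at B3LYP-D3(BJ)/def2-SVP, and every other level named below is a single point on those structures. The level is B3LYP-D3(BJ)/def2-SVP in the gas phase and the energies are given in electronic energy, unless something else is named; a barrier is counted from the separated molecules. The geometry's own level gives the step a barrier of 45.7 kcal/mol in electronic energy above the separated molecules at B3LYP-D3(BJ)/def2-SVP in the gas phase. The first single point comes to a barrier of 51.1 kcal/mol in electronic energy above the separated molecules at B3LYP/def2-SVP//B3LYP-D3(BJ)/def2-SVP in the gas phase. The second comes to a barrier of 54.9 kcal/mol in electronic energy above the separated molecules at M06-2X/def2-TZVP//B3LYP-D3(BJ)/def2-SVP in the gas phase. The third comes to a barrier of 55.0 kcal/mol in electronic energy above the separated molecules at ωB97M-V/def2-TZVP//B3LYP-D3(BJ)/def2-SVP in the gas phase.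

What separates the two sides of the arrow in energy? The relaxed structures give a reaction energy of -2.3 kcal/mol in electronic energy between the separate, relaxed molecules of the two sides at B3LYP-D3(BJ)/def2-SVP in the gas phase. The first single point yields a reaction energy of -1.6 kcal/mol in electronic energy between the separate, relaxed molecules of the two sides at B3LYP/def2-SVP//B3LYP-D3(BJ)/def2-SVP in the gas phase. The second yields a reaction energy of -2.8 kcal/mol in electronic energy between the separate, relaxed molecules of the two sides at M06-2X/def2-TZVP//B3LYP-D3(BJ)/def2-SVP in the gas phase. The third yields a reaction energy of -2.3 kcal/mol in electronic energy between the separate, relaxed molecules of the two sides at ωB97M-V/def2-TZVP//B3LYP-D3(BJ)/def2-SVP in the gas phase.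

Now the barriers return, each set against the level at which the geometry was found. By how much does each one differ, and in which direction? For the first single point, going from B3LYP-D3(BJ)/def2-SVP to B3LYP/def2-SVP//B3LYP-D3(BJ)/def2-SVP, in electronic energy in the gas phase, raises the barrier, counted from the separated molecules, by 5.4 kcal/mol. For the second, going from B3LYP-D3(BJ)/def2-SVP to M06-2X/def2-TZVP//B3LYP-D3(BJ)/def2-SVP, in electronic energy in the gas phase, raises the barrier, counted from the separated molecules, by 9.2 kcal/mol. For the third, going from B3LYP-D3(BJ)/def2-SVP to ωB97M-V/def2-TZVP//B3LYP-D3(BJ)/def2-SVP, in electronic energy in the gas phase, raises the barrier, counted from the separated molecules, by 9.3 kcal/mol.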